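Which bonds change in `O=[S@@:3]1[CH2:4][C:1](c2ccccc2F)=[CH:5][CH2:8][O:2]1>>O=[S:3]=[O:2].Fc1ccccc1[C:1](=[CH2:4])[CH:5]=[CH2:8]`, and what barrier does the calculation give for this step?

C4-S3 breaks and C8-O2 breaks. C4-C1 rises to a double bond, C5-C8 rises to a double bond and O2-S3 rises to a double bond. C1-C5 drops to a single bond. The step drawn here, read from left to right, is a retro-hetero-Diels-Alder loss of sulfur dioxide from a sultine to a diene.

The reactant is a six-membered ring of S3, C4, C1, C5, C8 and O2. S3 carries an exocyclic oxygen through a double bond, is bonded to the ring oxygen O2 and to the methylene carbon C4, and is a stereocentre as drawn. C4 is bonded to C1, an alkene carbon that bears an ortho-fluorophenyl group, a benzene ring with fluorine on the carbon next to the point of attachment. C1 is double-bonded to C5, which bears one hydrogen. C5 is bonded to C8, a second methylene carbon, and C8 is bonded to O2. Neither the benzene ring nor its fluorine has a bond that changes, and the exocyclic sulfur-oxygen bond stays as drawn. At the saddle point the reacting atoms form a ring of six atoms, and the transition state is endo.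

The step gives two molecules. Sulfur dioxide, `O=[S:3]=[O:2]`, holds S3, O2 and the exocyclic oxygen, with S3 now doubly bonded to both oxygens. The diene `[CH2:8]=[CH:5][C:1](=[CH2:4])c1ccccc1F` has the new double bonds C4-C1 and C5-C8: C4 and C8 are now terminal methylene ends, C1 bears the ortho-fluorophenyl group and C5 its one hydrogen.

Gas phase, electronic energies, barriers from the reactant at its lowest located minimum; the geometries come from B3LYP-D3(BJ)/def2-SVP. This step's barrier reads 19.8 kcal/mol at B3LYP-D3(BJ)/def2-SVP and 15.0 kcal/mol at B3LYP-D3(BJ)/def2-TZVP, a move by -4.8 kcal/mol. Eight of ten of the 96 steps of its class computed alike show a move between -5.3 kcal/mol and -3.3 kcal/mol, with a median of -4.7 kcal/mol: this step lies inside that span. The barrier at B3LYP-D3(BJ)/def2-SVP with the class's median added came within 1.4 kcal/mol of the barrier at B3LYP-D3(BJ)/def2-TZVP in eight of ten or more of these steps: allow for as much on a next step of the class. For this step the sum is 15.1 kcal/mol and the barrier at B3LYP-D3(BJ)/def2-TZVP 15.0 kcal/mol: 0.1 kcal/mol apart, within the allowance; taken as it is, the barrier at B3LYP-D3(BJ)/def2-SVP misses that at B3LYP-D3(BJ)/def2-TZVP by 4.8 kcal/mol; this step is one of the 96 steps counted.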